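`C1CCC(/[CH:5]=[CH:3]/[O:4][CH2:8][CH:6]=[CH2:2])C1`

One new bond has to be made, C5-C2, and one has to go: O4-C8 breaks. Both changes are read directly from the reactant `C1CCC(/[CH:5]=[CH:3]/[O:4][CH2:8][CH:6]=[CH2:2])C1` and the product `C1CCC([C@H:5]([CH2:2][CH:6]=[CH2:8])[CH:3]=[O:4])C1`. In the reactant, O4 links the vinylic carbon C3 to the allylic methylene C8, and C5 carries the cyclopentyl ring. In the product, C5 is a stereocentre bearing that ring, the aldehyde carbon C3 and the new allyl chain that begins at C2. Along the way C5-C3 drops to a single bond and C3-O4 rises to a double bond. On the allyl side, C6-C2 drops to a single bond and C8-C6 rises to a double bond. At the saddle point the reacting atoms form a ring of six atoms, and its shape is a chair. This stationary point and the minima on both sides were optimised at B3LYP-D3(BJ)/def2-SVP; all other levels discussed below are single points on those structures.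

Two questions are open for this case. How high is the barrier at each level applied? How far does each value stand from that of the geometry's own level?

A convention comes first: energies are given in electronic energy at B3LYP-D3(BJ)/def2-SVP in the gas phase, unless something else is named, and a barrier is counted from the reactant at its lowest located minimum. As for the barriers, with the saddle point and the minima on both sides kept as optimised at B3LYP-D3(BJ)/def2-SVP, the barrier in electronic energy above the reactant at its lowest located minimum in the gas phase comes to 26.4 kcal/mol at B3LYP-D3(BJ)/def2-SVP, 28.9 kcal/mol at B3LYP/6-31G(d), 30.6 kcal/mol at B3LYP/def2-SVP, 24.7 kcal/mol at B3LYP-D3(BJ)/6-31G(d), 31.7 kcal/mol at M06-2X/6-311+G(d,p) and 33.1 kcal/mol at ωB97X-D/def2-SVP.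

The reaction energies form a separate matter. For the geometry's own level the calculation gives a -17.2 kcal/mol reaction energy in electronic energy between the separate, relaxed molecules of the two sides at B3LYP-D3(BJ)/def2-SVP in the gas phase. The single points yield a -13.7 kcal/mol reaction energy in electronic energy between the separate, relaxed molecules of the two sides at B3LYP/6-31G(d)//B3LYP-D3(BJ)/def2-SVP in the gas phase and a -13.3 kcal/mol reaction energy in electronic energy between the separate, relaxed molecules of the two sides at B3LYP/def2-SVP//B3LYP-D3(BJ)/def2-SVP in the gas phase. With the dispersion term and the other basis set one obtains a -17.6 kcal/mol reaction energy in electronic energy between the separate, relaxed molecules of the two sides at B3LYP-D3(BJ)/6-31G(d)//B3LYP-D3(BJ)/def2-SVP in the gas phase. The remaining two levels return a -16.9 kcal/mol reaction energy in electronic energy between the separate, relaxed molecules of the two sides at M06-2X/6-311+G(d,p)//B3LYP-D3(BJ)/def2-SVP in the gas phase and a -19.3 kcal/mol reaction energy in electronic energy between the separate, relaxed molecules of the two sides at ωB97X-D/def2-SVP//B3LYP-D3(BJ)/def2-SVP in the gas phase.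

The shifts of the barrier are taken in the same order of levels. To begin, set against B3LYP-D3(BJ)/def2-SVP, B3LYP/6-31G(d)//B3LYP-D3(BJ)/def2-SVP raises the barrier, counted from the reactant at its lowest located minimum, by 2.5 kcal/mol, both in electronic energy in the gas phase. The role of the dispersion term is isolated in a number of its own: at B3LYP-D3(BJ)/def2-SVP, in electronic energy, the D3(BJ) dispersion term lowers the barrier, counted from the reactant at its lowest located minimum, by 4.2 kcal/mol. Next, set against B3LYP-D3(BJ)/def2-SVP, B3LYP-D3(BJ)/6-31G(d)//B3LYP-D3(BJ)/def2-SVP lowers the barrier, counted from the reactant at its lowest located minimum, by 1.7 kcal/mol, both in electronic energy in the gas phase. Then, set against B3LYP-D3(BJ)/def2-SVP, M06-2X/6-311+G(d,p)//B3LYP-D3(BJ)/def2-SVP raises the barrier, counted from the reactant at its lowest located minimum, by 5.3 kcal/mol, both in electronic energy in the gas phase. Finally, set against B3LYP-D3(BJ)/def2-SVP, ωB97X-D/def2-SVP//B3LYP-D3(BJ)/def2-SVP raises the barrier, counted from the reactant at its lowest located minimum, by 6.7 kcal/mol, both in electronic energy in the gas phase.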